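`COc1ccc([N+:9]([BH3-:5])=[CH2:3])cc1>>COc1ccc([N:9]([BH2:5])[CH3:3])cc1`

`Clc1cccc([N+:9]([BH3-:5])=[CH2:3])c1>>Clc1cccc([N:9]([BH2:5])[CH3:3])c1`

Read from left to right, both reactions drawn here are of one class: each is a hydride shift from boron to carbon in the Lewis adduct of a borane and an imine.

The single change between the two: the group on N9. In the 4-methoxyphenyl member that group is a phenyl ring with a methoxy group para to the ring carbon bonded to N9. In the 3-chlorophenyl member it is a phenyl ring with a chlorine meta to that carbon, so one ring carbon lies between them. Everything else is drawn alike, so the rest goes once for both members.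

Each reactant is a neutral molecule with separated formal charges: plus on N9, minus on B5. B5 carries three hydrogens, one of them H5, and is bonded to N9. N9 is double-bonded to C3, a methylene end, and single-bonded to the ring.

In the step, B5-H5 breaks and H5-C3 forms. C3-N9 drops to a single bond.

Position of the change: the ring sits directly on N9, the atom joined to both B5 and C3. The methoxy group and the chlorine stand further off, out on the ring.

Each product is uncharged as drawn. C3 is a methyl group that includes H5, B5 keeps two hydrogens, and N9 holds B5, C3 and the ring by single bonds.

Every barrier below is an electronic energy in the gas phase; a gap is called only where it is larger than 1.0 kcal/mol; for either member a barrier is the height above the reactant at its lowest located minimum; no structure is optimised anew for either level: the geometries are those of B3LYP-D3(BJ)/def2-SVP.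

At B3LYP-D3(BJ)/def2-SVP one finds a barrier of 28.0 kcal/mol for the 4-methoxyphenyl member and of 26.2 kcal/mol for the 3-chlorophenyl member; the gap is 1.8 kcal/mol, and the lower barrier is the 3-chlorophenyl member's.

The 4-methoxyphenyl member comes to a barrier of 27.5 kcal/mol at ωB97M-V/def2-TZVP, the 3-chlorophenyl member to one of 26.3 kcal/mol: the two lie 1.2 kcal/mol apart, and the 3-chlorophenyl member has the lower barrier.

Set against B3LYP-D3(BJ)/def2-SVP, ωB97M-V/def2-TZVP moves the 4-methoxyphenyl member's barrier by -0.5 kcal/mol and the 3-chlorophenyl member's by +0.1 kcal/mol; taken as the 3-chlorophenyl member's barrier less the 4-methoxyphenyl member's, the gap is -1.8 kcal/mol at B3LYP-D3(BJ)/def2-SVP and -1.2 kcal/mol at ωB97M-V/def2-TZVP, a move of 0.6 kcal/mol.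

Over 115 counted pairs, made of 80 reactions of this class, 0.7 kcal/mol is the median size of a barrier's move and 0.8 kcal/mol that of a gap's; eight of ten gaps move by 1.5 kcal/mol or less; of the 75 pairs whose gap is called at B3LYP-D3(BJ)/def2-SVP, the order is kept at ωB97M-V/def2-TZVP by 65, turned round by none and too close to call for 10; this pair is among those counted.

Should a further pair of this class come up, what the gap is at B3LYP-D3(BJ)/def2-SVP serves as the estimate at ωB97M-V/def2-TZVP, and 1.5 kcal/mol is what eight of ten keep within; a single barrier moves no further here than a gap: 0.7 kcal/mol in the median against 0.8 kcal/mol; none of these numbers says how accurate either level is.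

The gap of this pair moves by 0.6 kcal/mol, which lies within the 1.5 kcal/mol of eight in ten; the order of the two holds, with the 3-chlorophenyl member the lower at B3LYP-D3(BJ)/def2-SVP as at ωB97M-V/def2-TZVP.

How often such an estimate holds was counted on some computed cases of the class; for further cases it may hold less often.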